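Two bonds have to be made and one broken in `C[N:1]=[C:8]=NCC#N.C[C:2](=[O:4])[OH:9]>>C[NH:1]/[C:8](=N/CC#N)[O:4][C:2](C)=[O:9]`: N1-H9 forms, C8-O4 forms, and O9-H9 breaks. The step drawn here, read from left to right, is an addition of a carboxylic acid to a carbodiimide over a ring of six, giving the O-acylisourea. The carbodiimide `C[N:1]=[C:8]=NCC#N` has its central carbon C8 doubly bonded to two nitrogen atoms: N1, which bears a methyl group, and an unlabelled nitrogen, which bears a methylene group carrying the cyano group. The acid `C[C:2](=[O:4])[OH:9]` is acetic acid; its carboxyl carbon C2 bears a methyl group, the carbonyl oxygen O4 and the hydroxyl oxygen O9, and H9 is bonded to O9. H9 passes from O9 to N1, and O4 bonds to the central carbon of the carbodiimide. N1-C8 drops to a single bond, O4-C2 drops to a single bond, and C2-O9 rises to a double bond. In the product `C[NH:1]/[C:8](=N/CC#N)[O:4][C:2](C)=[O:9]`, O4 links C8 to C2, O9 is the carbonyl oxygen of the acetyl group, and N1 bears the methyl group and the former H9. A barrier is counted from the separated molecules; the barriers told here are electronic energies, all at B3LYP-D3(BJ)/def2-SVP; nothing was optimised in a solvent model: the gas-phase geometries are kept, and the energy in such a model is computed on them as they are. For this step the calculation gives a barrier of 6.3 kcal/mol in a conductor-like polarizable continuum model of acetonitrile and of 7.1 kcal/mol in the SMD (solvation model based on density) continuum model of acetonitrile: a change of +0.8 kcal/mol. In the class as counted, 47 steps, the barrier shifts by a median of +0.9 kcal/mol, in eight of ten steps by +0.6 kcal/mol to +1.2 kcal/mol; this step, itself counted, lies within that span. If a further step of this class is in question, the estimate of the barrier in the SMD model of acetonitrile is the value in the conductor-like model of acetonitrile plus 0.9 kcal/mol, plus or minus 0.3 kcal/mol, the farthest that the span runs from its median; the margin speaks of the shift alone and leaves open whether either model is right. For the step at hand, 6.3 kcal/mol plus 0.9 kcal/mol gives 7.2 kcal/mol; the calculation in the SMD model of acetonitrile gives 7.1 kcal/mol, so that 0.1 kcal/mol lies between the two, inside the margin; without the 0.9 kcal/mol of the rule the gap is 0.8 kcal/mol. On the same geometries the more reliable ωB97M-V/def2-TZVP puts this step's gas-phase barrier 6.3 kcal/mol higher than B3LYP-D3(BJ)/def2-SVP does.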